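What happens in `C[C:5](/[CH:1]=[C:3](/Oc1ccccc1)[CH:8]=[CH2:9])=[C:7]=O>>C[C:5]1=[CH:1][C:3](Oc2ccccc2)=[CH:8][CH2:9][C:7]1=O`, and how high is the barrier of this step?

Let us start with the groups on and next to the reacting atoms, reading them straight off the drawing. C7 is the ketene carbon: it carries the oxygen through a double bond, and a second double bond joins it to C5. C5 bears a methyl group and is tied by a single bond to C1, a carbon with one hydrogen. C1 is doubly bonded to C3. C3 bears the phenoxy group through that group's oxygen, and a single bond joins C3 to C8. C8 has one hydrogen and is doubly bonded to C9, a methylene end with two hydrogens.

Now walk along the chain: C7, C5, C1, C3, C8, C9. Double and single bonds alternate along it, and C7 and C9 are its two ends. Compare that with the product, `C[C:5]1=[CH:1][C:3](Oc2ccccc2)=[CH:8][CH2:9][C:7]1=O`. There C7 and C9 are bonded, so a six-membered ring closes, made of those six carbons. C7-C9 is the new bond, and no bond breaks. Around the ring the double bonds have shifted by one position. C7 keeps its oxygen as a ring ketone, C5 keeps its methyl group, and C3 keeps its phenoxy group. C9 is now a ring methylene, with both of its hydrogens still in place, and no hydrogen moves anywhere in the step.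

How high is the barrier to this closure?

Each number in a solvent rests on single points at the gas-phase geometries, in electronic energy at B3LYP-D3(BJ)/def2-SVP, and is set against the gas phase; the barrier is counted from the minimum at the reactant end of the path; up to 0.5 kcal/mol counts as about the same. The calculation gives the ring closure a barrier of 7.7 kcal/mol in the gas phase. In the conductor-like model acetonitrile lowers the barrier by 0.3 kcal/mol and toluene lowers it by 0.2 kcal/mol: both count as about the same as in the gas phase. In SMD acetonitrile lowers the barrier by 0.6 kcal/mol and toluene lowers it by 0.5 kcal/mol: the second counts as about the same as in the gas phase. The conductor-like model and SMD lie within 0.5 kcal/mol of each other in the barrier, for each solvent. By charge is meant the IAO charge. The labelled atoms are the six chain carbons from C7 to C9 as drawn, where C7-C9 forms, C5-C1 and C3-C8 rise to double bonds, and C7-C5, C1-C3 and C8-C9 drop to single bonds. Signs aside, the labelled atoms bear 0.13 e less charge at the transition state than at the reactant end of the path. In every 100 steps computed alike whose labelled atoms bear over 0.10 e less charge, signs aside, at the transition state, acetonitrile in the conductor-like model lowers the barrier in 31, raises it in 34 and leaves it about the same in 35: this step belongs to the 35 with about the same barrier; in SMD acetonitrile lowers this step's barrier.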